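`C[C:7](C)=[S+:4][O-:9].CC(C)(C)[C:5]#[C:6]C`

Which bonds among C7, S4, O9, C5 and C6 have to be made and broken in `C[C:7](C)=[S+:4][O-:9].CC(C)(C)[C:5]#[C:6]C>>CC(C)(C)[C:5]1=[C:6](C)[O:9][S:4][C:7]1(C)C`, and what barrier does the step have in two kinds of calculation?

As drawn, from left to right, this step is a 1,3-dipolar cycloaddition of a sulfine (a thiocarbonyl oxide) to an alkyne.

Two bonds have to be made, C7-C5 and O9-C6, and no bond has to be broken outright. C7-S4 drops to a single bond, and the triple bond C5-C6 becomes a double bond. In the sulfine, C7 carries two methyl groups and a double bond to S4; S4 carries the positive formal charge, and O9, bound to S4, the negative one. The alkyne is unsymmetrical: C5 bears a tert-butyl group and C6 a methyl group. C7 meets the alkyne carbon with the tert-butyl group, and O9 meets the one with the methyl group. The product ring holds five atoms, C5, C6, O9, S4 and C7, and carries no formal charge; C7 is now a saturated ring carbon, and the double bond C5-C6 has the tert-butyl group on C5 and the methyl group and O9 on C6.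

Electronic energies in the gas phase, barriers from the complex of the two partners; both levels on geometries from B3LYP-D3(BJ)/def2-SVP. At B3LYP/def2-SVP this step's barrier is 31.8 kcal/mol, at B3LYP-D3(BJ)/def2-SVP 27.0 kcal/mol: a move by -4.8 kcal/mol. The class's own record, 50 steps computed alike: a median move of -2.9 kcal/mol, eight of ten from -4.0 kcal/mol to -1.4 kcal/mol: this step lies under the lower end of that span. For a next step of this class computed alike, add the class's median to its barrier at B3LYP/def2-SVP and allow 1.5 kcal/mol either way for the barrier at B3LYP-D3(BJ)/def2-SVP: eight of ten or more of the counted steps lay inside. Left as it stands, this step's 31.8 kcal/mol at B3LYP/def2-SVP lies 4.8 kcal/mol from its barrier at B3LYP-D3(BJ)/def2-SVP; the sum with the median, 28.9 kcal/mol, is 1.9 kcal/mol off, outside the allowance. This step belongs to the 50 steps counted.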